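A: Start with the four-membered ring of `C=[C:5]1[O:8][C:3](=O)[C@@:7]1(C)c1ccccn1`. C7 carries a methyl group and a pyridyl ring. C3 carries the carbonyl oxygen, C5 carries a methylene end through a double bond, and O8 bridges C3 and C5.

B: Which bonds can go?

A: The ring can split along either pair of opposite bonds. One branch is `C=[C:5]1[O:8][C:3](=O)[C@@:7]1(C)c1ccccn1>>C=[C:5]=[C:7](C)c1ccccn1.O=[C:3]=[O:8]`, the loss of carbon dioxide. There C7-C3 and O8-C5 break, and C7-C5 and C3-O8 rise to double bonds. The other branch is `C=[C:5]1[O:8][C:3](=O)[C@:7]1(C)c1ccccn1>>C=[C:5]=[O:8].C[C:7](c1ccccn1)=[C:3]=O`, the loss of a ketene. There C7-C5 and C3-O8 break, and C7-C3 and O8-C5 rise to double bonds. The reactants drawn for the two branches are mirror images, but either enantiomer can take either path.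

B: What would one expect from the structures alone?

A: The forecaster reasoned that carbon dioxide would be an exceptionally stable molecule to release. The forecaster thought that a pair of ketenes would be high-energy products by comparison. The forecaster assumed that opening the ring would release the same energy in both paths. The forecaster argued that the difference between the products should show up in the barriers. The forecaster expected that the loss of carbon dioxide path would have the lower barrier, and it expected that the gap would be noticeable. For the energies, barriers are counted from the reactant at its lowest located minimum; unless something else is named they are given in electronic energy, in the gas phase, at ωB97M-V/def2-TZVP//B3LYP-D3(BJ)/def2-SVP. The blind forecast that the loss of carbon dioxide path would have the lower barrier does not hold: the barrier in electronic energy above the reactant at its lowest located minimum at ωB97M-V/def2-TZVP//B3LYP-D3(BJ)/def2-SVP in the gas phase on the loss of carbon dioxide path, 51.4 kcal/mol, is higher than that on the loss of a ketene path, 50.2 kcal/mol. On the size of the gap, the blind forecast of 8.0 kcal/mol for the gap by which the loss of carbon dioxide path would lie below the other, both barriers taken in electronic energy above the reactant at its lowest located minimum at ωB97M-V/def2-TZVP//B3LYP-D3(BJ)/def2-SVP in the gas phase, came out 9.2 kcal/mol too large.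

B: Where does each path stand at its transition state?

A: For this comparison, the bond orders are of Wiberg's kind, in the IAO basis and the charges are IAO charges, at B3LYP-D3(BJ)/def2-SVP. Bond lengths come next: the optimised structure of the carbon dioxide branch has C7-C3 at 1.85 Å and O8-C5 at 2.07 Å at the transition state of the loss of carbon dioxide path. O8-C5 is further along than C7-C3 at the transition state of the loss of carbon dioxide path.

B: And the ketene branch?

A: Its optimised structure has C7-C5 at 1.75 Å and C3-O8 at 2.34 Å at the transition state of the loss of a ketene path. At the transition state of the loss of a ketene path, C3-O8 is further along than C7-C5. Across the pair, the transition state is late in both paths.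

B: What is the verdict on the two paths?

A: In the calculation, the barrier in electronic energy above the reactant at its lowest located minimum at ωB97M-V/def2-TZVP//B3LYP-D3(BJ)/def2-SVP in the gas phase of the loss of carbon dioxide path lies 1.2 kcal/mol above that of the loss of a ketene path. At ωB97M-V/def2-TZVP, the loss of a ketene path is favoured over the loss of carbon dioxide path, of the paths computed.

B: Does every level name that path?

A: Only part of the levels tried name the same winner. The barrier in electronic energy above the reactant at its lowest located minimum at B3LYP-D3(BJ)/def2-SVP in the gas phase on the loss of a ketene path, 48.2 kcal/mol, and that on the loss of carbon dioxide path, 47.6 kcal/mol, are about the same.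

B: And the separated products on each side?

A: The reaction energy in electronic energy between the separate, relaxed molecules of the two sides at ωB97M-V/def2-TZVP//B3LYP-D3(BJ)/def2-SVP in the gas phase on the loss of carbon dioxide path, -0.6 kcal/mol, is lower than that on the loss of a ketene path, 26.1 kcal/mol.

B: What sets the two transition states apart in charge? Take the ring atoms in turn.

A: At the carbon bearing the pyridyl ring, the charge on C7 at the transition state of the loss of a ketene path, -0.08 e, is more positive than that at the transition state of the loss of carbon dioxide path, -0.12 e. At the carbonyl carbon, the charge on C3 at the transition state of the loss of a ketene path, 0.56 e, is more negative than that at the transition state of the loss of carbon dioxide path, 0.60 e. At the carbon bearing the methylene end, the charge on C5 at the transition state of the loss of a ketene path, 0.29 e, is more positive than that at the transition state of the loss of carbon dioxide path, 0.26 e. At the ring oxygen, the charge on O8 at the transition state of the loss of carbon dioxide path, -0.47 e, is more positive than that at the transition state of the loss of a ketene path, -0.54 e.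

B: Does the charge on O8 at the transition state go along with the barrier here?

A: In this pair the lower barrier in electronic energy above the reactant at its lowest located minimum at ωB97M-V/def2-TZVP//B3LYP-D3(BJ)/def2-SVP in the gas phase goes with the more negative charge on O8 at the transition state.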